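In `COc1cccc([CH2:3][CH2:5][S@@:9](C)=[O:4])c1>>COc1cccc([CH:3]=[CH2:5])c1.C[S:9][OH:4]`, H3-O4 forms, H3-C3 breaks, C5-S9 breaks, S9-O4 drops to a single bond, and C3-C5 rises to a double bond. As drawn, from left to right, this step is a sulfoxide syn elimination. The reactant, `COc1cccc([CH2:3][CH2:5][S@@:9](C)=[O:4])c1`, is built on a benzene ring that carries two substituents in a meta relationship: a methoxy group and a two-carbon chain ending at sulfur. C3 is the chain carbon attached to the ring. It is a methylene carbon, and H3 is one of its two hydrogens. C5, also a methylene carbon, is bonded to C3 on one side and to S9 on the other. S9 is a stereocentre as drawn; it bears C5, a methyl group and the oxygen O4, which is drawn with a double bond to sulfur and carries no hydrogen. Every atom of the reactant is drawn without a formal charge. The carbon that gives up its hydrogen and the carbon that gives up its sulfur are direct neighbours, so both losses fall on the same two-carbon unit. The hydrogen moves within one molecule, from carbon to oxygen, and no second reactant is involved. The methoxy group, the benzene ring and the methyl group on sulfur take no part in the bond changes. One molecule gives two: `[CH2:5]=[CH:3]c1cccc(OC)c1`, in which C3 and C5 make up a vinyl group on the ring, with one hydrogen on C3 and two on C5, and `C[S:9][OH:4]`, in which S9 bears the methyl group and O4, and O4 bears the former H3. Geometries from B3LYP-D3(BJ)/def2-SVP; on them electronic energies in the gas phase, barriers from the reactant at its lowest located minimum. +1.6 kcal/mol: by so much this step's barrier moves from M06-2X/def2-TZVP, 34.1 kcal/mol, to ωB97M-V/def2-TZVP, 35.7 kcal/mol. The 62 steps of its class computed alike show +1.6 kcal/mol in the median for that change, eight of ten between +1.2 kcal/mol and +1.8 kcal/mol: this step lies inside that span. Add the class's median to a barrier at M06-2X/def2-TZVP: in eight of ten or more of these steps the sum lay within 0.4 kcal/mol of the barrier at ωB97M-V/def2-TZVP; on a next step of the class allow for as much. For this step too the sum came within the allowance: 35.7 kcal/mol, 0.0 kcal/mol from its barrier at ωB97M-V/def2-TZVP; with nothing added the two barriers lie 1.6 kcal/mol apart; this step is itself among the 62 steps counted.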